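I start with what sits on the reacting atoms. In `CC[C:9](C)=[N+:5]=[N-:3]` the carbon C9 carries an ethyl group and a methyl group and is joined to N5, with N3 at the open end. In `COC(=O)[CH:7]=[CH2:6]` the carbon C7 carries the ester group, and C6 is a bare methylene end.

Now the bonds. C9-C7 forms. N3-C6 forms. C7-C6 drops to a single bond, and so does C9-N5. The reacting atoms make a ring of five atoms, and the product is `CC[C@:9]1(C)[N:5]=[N:3][CH2:6][C@@H:7]1C(=O)OC`, where the carbon with ethyl and methyl stands next to the carbon with the ester group.

How high is the climb? The forecaster reasoned that the alkyl groups should make the diazo carbon a good nucleophile for the acrylate. It reasoned that the two most substituted atoms of the partners would have to bond to each other, and it expected a price for that at the transition state. The forecaster concluded that the barrier should lie above that of an unencumbered diazo addition.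

How much energy comes out? The forecaster expected a large release from turning two pi bonds into two sigma bonds. It thought that the lost conjugation of the ester group and the compression of the neighbouring ring centres would take some of that back.

I need a convention before any energy: unless something else is named, an energy here is an electronic energy at ωB97M-V/def2-TZVP on geometries from B3LYP-D3(BJ)/def2-SVP in the gas phase, and a barrier is counted from the separated molecules. For this saddle point I get a 6.5 kcal/mol barrier in electronic energy above the separated molecules at ωB97M-V/def2-TZVP//B3LYP-D3(BJ)/def2-SVP in the gas phase. On the climb, the blind forecast of 15.0 kcal/mol for the barrier in electronic energy above the separated molecules at ωB97M-V/def2-TZVP//B3LYP-D3(BJ)/def2-SVP in the gas phase lies 8.5 kcal/mol over the calculated value. The product side comes next, with a -42.1 kcal/mol reaction energy in electronic energy between the separate, relaxed molecules of the two sides at ωB97M-V/def2-TZVP//B3LYP-D3(BJ)/def2-SVP in the gas phase. The blind forecast of -34.0 kcal/mol for the reaction energy in electronic energy between the separate, relaxed molecules of the two sides at ωB97M-V/def2-TZVP//B3LYP-D3(BJ)/def2-SVP in the gas phase lies 8.1 kcal/mol over the calculated value.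

The same saddle point carries other numbers. I keep the geometries and change the level: on the geometries optimised at B3LYP-D3(BJ)/def2-SVP, the saddle point's and those of the minima on both sides, the barrier in electronic energy above the separated molecules in the gas phase comes to 2.6 kcal/mol at B3LYP-D3(BJ)/def2-SVP, 11.2 kcal/mol at B3LYP/6-31G(d), 1.6 kcal/mol at B3LYP-D3(BJ)/6-31G(d), 5.9 kcal/mol at B3LYP-D3(BJ)/def2-TZVP and 6.5 kcal/mol at ωB97M-V/def2-TZVP. I take the geometry's own level as reference. One shift: set against B3LYP-D3(BJ)/def2-SVP, B3LYP/6-31G(d)//B3LYP-D3(BJ)/def2-SVP raises the barrier, counted from the separated molecules, by 8.6 kcal/mol, both in electronic energy in the gas phase. The other: set against B3LYP-D3(BJ)/def2-SVP, B3LYP-D3(BJ)/def2-TZVP//B3LYP-D3(BJ)/def2-SVP raises the barrier, counted from the separated molecules, by 3.3 kcal/mol, both in electronic energy in the gas phase.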